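`CCC/[C:1](=[N:2]\C)[O:9][c:8]1ccccc1>>CCC[C:1]([N:2](C)[c:8]1ccccc1)=[O:9]`

`C/[N:2]=[C:1](\c1ccc(Cl)cc1)[O:9][c:8]1ccccc1>>C[N:2]([C:1](c1ccc(Cl)cc1)=[O:9])[c:8]1ccccc1`

As drawn, from left to right, either reaction is a Chapman rearrangement.

What stays the same in both reactions is the reacting core. An unsubstituted phenyl ring is bound through its carbon C8 to oxygen O9, O9 is bound to carbon C1, and C1 is double-bonded to nitrogen N2, which carries a methyl group. Each starting molecule is an aryl imidate. One molecule goes in, one comes out, same atoms.

The bond changes are shared too. The phenyl ring swaps its partner: C8-N2 forms and C8-O9 breaks. In the same step, O9-C1 rises to a double bond and C1-N2 drops to a single bond.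

The one thing changed is the group on C1. In the propyl member it is a straight three-carbon chain, bound through its end carbon. In the 4-chlorophenyl member it is a benzene ring bound directly to C1, with a chlorine at the para position. Note for later: C1 gains no neighbour and loses none, but it is a labelled reacting atom, and the changed group sits right on it. That puts the group next to N2, which gains a bond, and next to O9, which loses one.

The products are tertiary amides. C1 is the carbonyl carbon, O9 its oxygen, and N2 carries the methyl group and the phenyl ring. The propyl member gives a butanamide, the 4-chlorophenyl member a benzamide with its chlorine in place.

Every barrier below is an electronic energy at B3LYP-D3(BJ)/def2-SVP; the two barriers have the same kind of zero: the reactant at its lowest located minimum; the energies in both media rest on the geometries optimised in the gas phase; a gap is called only where it is larger than 1.0 kcal/mol.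

The barriers in the gas phase are 40.9 kcal/mol for the propyl member and 39.6 kcal/mol for the 4-chlorophenyl member; the gap is 1.3 kcal/mol, and the lower barrier is the 4-chlorophenyl member's.

In a conductor-like polarizable continuum model of toluene the calculation gives 39.8 kcal/mol for the propyl member and 38.8 kcal/mol for the 4-chlorophenyl member; the gap, 1.0 kcal/mol, is too close to call.

From the gas phase to the conductor-like model of toluene the propyl member's barrier moves by -1.1 kcal/mol and the 4-chlorophenyl member's by -0.8 kcal/mol; the gap between the two, counted as the 4-chlorophenyl member's barrier less the propyl member's, changes from -1.3 kcal/mol to -1.0 kcal/mol, by 0.3 kcal/mol.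

Over 178 counted pairs, made of 132 reactions of this class, a single barrier moves by a median of 1.1 kcal/mol, the gap of a pair by a median of 0.4 kcal/mol, signs left aside; eight of ten gaps stay within 0.8 kcal/mol; where the gap is called in the gas phase, in 99 pairs, the order holds in the conductor-like model of toluene in 85, turns in none and is too close to call in 14; this pair is among those counted.

Turning to a further pair of the class, the gap in the gas phase carries over to the conductor-like model of toluene as it is, within 0.8 kcal/mol in eight cases of ten; against a gap's 0.4 kcal/mol, a barrier's own median move is 1.1 kcal/mol: twice as much or more; these numbers leave aside how near the continuum model comes to the truth.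

With 0.3 kcal/mol, the move of this pair's gap lies within the allowance of 0.8 kcal/mol; the order of the two is called in the gas phase and too close to call in the conductor-like model of toluene.

How often such an estimate holds was counted on some computed cases of the class; for further cases it may hold less often.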